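`C[C@@:5]12CC[C@@H:9]([CH:8]=[N:3]1)[N:2]=[N:7]2>>C[C:5]1=[N:3][CH:8]=[CH:9]CC1.[N:2]#[N:7]`

`C[C@@:5]12C[C@@H](C(N)=O)[C@@H:9]([CH:8]=[N:3]1)[N:2]=[N:7]2>>C[C:5]1=[N:3][CH:8]=[CH:9][C@H](C(N)=O)C1.[N:2]#[N:7]`

The pair shown is made of two reactions of a single class: each time, from left to right as drawn, a retro-Diels-Alder loss of dinitrogen from the bridged adduct of an azine and an alkene or allene.

The single change between the two structures is one substituent on the two-carbon bridge: the hydrogen member carries a hydrogen atom where the carbamoyl member carries the carbamoyl group. The left-hand side of each reaction is one bridged bicyclic molecule. Its bridgeheads are C5, which bears the methyl group, and C9, and three bridges link them: the nitrogen pair N7 and N2, the pair N3 and C8, and the two-carbon chain. The right-hand side of each reaction is two separate molecules: a six-membered ring and dinitrogen. In both reactions, C5-N7 and N2-C9 are lost. The right-hand side has double bonds at C5-N3 and C9-C8 and a triple bond at N7-N2; these are single, single and double on the left-hand side. C8-N3, double on the left-hand side, drops to a single bond. On the left-hand side of the carbamoyl member, the group stands on the chain carbon bonded to C9, and a methylene carbon separates that carbon from C5. The right-hand side keeps this arrangement in the ring. On each side, the group's carbon is next to C9.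

The four reaction energies are electronic energies, computed for the gas phase; two reaction energies within 1.0 kcal/mol of each other are too close to call; otherwise the more negative one is named as the lower; at neither level is a structure relaxed again: reactants and products stand as optimised at B3LYP-D3(BJ)/def2-SVP; right-hand side less left-hand side, taken between the separate, relaxed molecules of the two sides: that is either member's reaction energy. Taken at B3LYP-D3(BJ)/def2-SVP, the reaction energy is -31.6 kcal/mol in the hydrogen member's case and -33.5 kcal/mol in the carbamoyl member's: a difference of 1.9 kcal/mol, and the carbamoyl member lies lower. For the reaction energy at ωB97M-V/def2-TZVP the calculation returns -34.3 kcal/mol for the hydrogen member and -36.2 kcal/mol for the carbamoyl member; the difference comes to 1.9 kcal/mol, and the lower value belongs to the carbamoyl member. Run the carbamoyl member's reaction forwards and the hydrogen member's backwards, on paper: the energy of that exchange is the carbamoyl member's reaction energy less the hydrogen member's. On going from B3LYP-D3(BJ)/def2-SVP to ωB97M-V/def2-TZVP the reaction energy of the hydrogen member shifts by -2.7 kcal/mol, the one of the carbamoyl member by -2.7 kcal/mol; the difference is -1.9 kcal/mol both times: unchanged to the tenth. For 416 counted pairs from 385 reactions of the class, a reaction energy shifts by 3.1 kcal/mol in the median, a difference by 0.2 kcal/mol (sizes only); eight in ten differences change by 0.5 kcal/mol at most; for the 191 pairs that can be ranked at B3LYP-D3(BJ)/def2-SVP, the ranking at ωB97M-V/def2-TZVP is the same in 168, reversed in none and too close to call in 23; the pairs counted for the class include this pair. For a pair of the class that was not counted, carry the difference at B3LYP-D3(BJ)/def2-SVP over unchanged; eight times out of ten the difference at ωB97M-V/def2-TZVP lies within 0.5 kcal/mol of that; the lower member stays the lower in 168 of 191 pairs that can be ranked; for a single reaction energy the median shift is 3.1 kcal/mol: at least twice a difference's 0.2 kcal/mol; the counts compare one setting with the other and give no verdict on either level. The rule holds exactly here: the difference is the same to the tenth at both settings; the ranking is the same both times: the carbamoyl member lies lower at B3LYP-D3(BJ)/def2-SVP and at ωB97M-V/def2-TZVP.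

How often such an estimate holds was counted on some computed cases of the class; for further cases it may hold less often.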